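Groups on the reacting atoms, read off the drawing: `c1cccc([C@@H]2[N:6]([C@H]([C@@H](C)/C(C2)=N/OCc2ccccc2)c2ccccc2)CCC[CH2:9][Br:8])c1>>C(c1ccccc1)O/N=C1/[C@@H]([C@@H]([N+:6]2(CCC[CH2:9]2)[C@H](C1)c1ccccc1)c1ccccc1)C.[Br-:8]`. N6 carries three carbons: the chain that ends in C9 and two ring carbons that each bear a phenyl group. C9 is a methylene end and bears Br8. The reactant's ring is six-membered and holds one nitrogen. What has to change: N6-C9 forms and C9-Br8 breaks. The product carries a second, five-membered ring and a formal positive charge, and the other product is bromide.

As drawn, the step is a ring closure in which an amine displaces bromide from its own chain.

The forecaster reasoned that turning two neutral centres into separated charges would give a transition state with the bromine well departed. It argued that the short tether would keep nitrogen, carbon and bromine out of a straight line. The forecaster thought that the two phenyl-bearing carbons beside the nitrogen would raise the barrier and discourage a short forming bond. It expected the alkyl-substituted amine to act as a good donor and the phenyl-rich framework to help carry the developing charge. It also expected the forming bond to remain clearly longer than in the product.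

The source of the energies and structures is OrbMol v2, which is a neural network potential. Gas-phase electronic energy is meant, counted from the reactant-side minimum, where nothing else is named.

Two reference lengths: the optimised structures have C9-Br8 measuring 1.95 Å in the path's first minimum and an N6-C9 distance of 1.52 Å in the path's last minimum. Now the saddle point, where the computation returns an N6-C9 length of 2.02 Å and C9-Br8 at 2.54 Å in the transition structure. The forecast of 2.12 Å for N6-C9 is 0.10 Å longer than the calculated value. On the breaking bond, the forecast of 2.55 Å for C9-Br8 is 0.01 Å longer than the calculated value.

How much bonding is there in this structure? Wiberg bond orders come from GFN2-xTB. The calculation assigns N6-C9 with a bond order of 0.36 at the saddle and C9-Br8 with a bond order of 0.52.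

How high is the step? It has a barrier that comes to 27.7 kcal/mol. The blind guess of 27.0 kcal/mol for the barrier lies 0.7 kcal/mol under the calculated value. One initial conformer underlies the barrier.

And the product side? The step comes with a reaction energy of 4.5 kcal/mol between the path's two minima, with the products still together as an ion pair. The potential approximates ωB97M-V in def2-TZVPD. The uphill reaction energy belongs to the gas phase. A polar solvent stabilises the ammonium and bromide ions, and there such a ring closure runs downhill.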